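Reading `CC(C)[c:5]1[n:4][n:1][n:3](C)[n:7]1>>CC(C)[C:5]#[N+:7][N-:3]C.[N:4]#[N:1]` from the left, an isopropyl group sits on C5, the one ring carbon, and a methyl group sits on N3. As drawn, from left to right, this step is a loss of dinitrogen from a 2-substituted tetrazole to a nitrile imine. The reactant `CC(C)[c:5]1[n:4][n:1][n:3](C)[n:7]1` is a five-membered ring of one carbon and four nitrogens. In the ring, N7 stands between C5 and N3, and N4 and N1, which carry no substituent, link those same two atoms by the other route. The product side holds two separate molecules. One, `CC(C)[C:5]#[N+:7][N-:3]C`, is an open chain with the isopropyl group on C5 at one end and the methyl group on N3 at the other, a formal plus charge on N7 and a formal minus charge on N3. The other, `[N:4]#[N:1]`, is dinitrogen. New on the product side are two triple bonds, C5-N7 and N1-N4, each between atoms already joined in the ring. C5-N4 breaks and N3-N1 breaks, and N4 and N1 leave the ring as a pair. The two levels differ in how the energy is computed, not in the structures: the geometries are those of B3LYP-D3(BJ)/def2-SVP; each reaction energy is taken between the separate, relaxed molecules of the two sides; the comparison is of electronic energies in the gas phase. At B3LYP/def2-SVP this step's reaction energy is 24.5 kcal/mol; at B3LYP-D3(BJ)/def2-SVP it is 28.1 kcal/mol: a shift of +3.6 kcal/mol. Within the class, over 274 counted steps, shifts run from +2.9 kcal/mol to +4.3 kcal/mol in eight cases of ten, with a median of +3.6 kcal/mol; this step is among those counted and lies inside that span. As to a further step of the class, the estimate of the reaction energy at B3LYP-D3(BJ)/def2-SVP is the value at B3LYP/def2-SVP plus 3.6 kcal/mol, with a margin of 0.7 kcal/mol, as far as that span reaches from the median; the margin tells how well the one level can stand in for the other in this class, not how accurate either is. Worked on this step, 24.5 kcal/mol plus 3.6 kcal/mol makes 28.1 kcal/mol: the value at B3LYP-D3(BJ)/def2-SVP, to the tenth.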